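At the reactant end of the path, the two partners hold their bonds as drawn. The azide `COC(=O)[N:1]=[N+:4]=[N-:6]` has a chain of three nitrogens, N1, N4 and N6, with the methoxycarbonyl group on N1. The alkene `CC(C)O[CH:3]=[CH2:7]` has its double bond between C3 and C7, with the isopropoxy group on C3 and two hydrogens on C7. The whole step is drawn as `COC(=O)[N:1]=[N+:4]=[N-:6].CC(C)O[CH:3]=[CH2:7]>>COC(=O)[N:1]1[N:4]=[N:6][C@@H:3](OC(C)C)[CH2:7]1`.

The step drawn here, read from left to right, is a 1,3-dipolar cycloaddition of an azide to an alkene.

Read off the drawing, two bonds form: N1-C7 and N6-C3. The three nitrogens and the two alkene carbons thereby close a five-membered ring in the drawn product, `COC(=O)[N:1]1[N:4]=[N:6][C@@H:3](OC(C)C)[CH2:7]1`. C7-C3 drops to a single bond, and N1-N4 drops to a single bond as well. The methoxycarbonyl group stays on N1 and the isopropoxy group stays on C3. Three things stay open in the drawing: the height of the path, the place of its highest point, and the order in which the two new bonds change.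

Those questions need energies and bond orders, and their terms come now. The level is B3LYP-D3(BJ)/def2-SVP in the gas phase, the energies are given in electronic energy and a barrier is counted from the complex of the two partners, unless something else is named. By bond order is meant the Wiberg bond order in the IAO basis, by charge the IAO charge. Begin with the two pairs of atoms that become bonded, N1 and C7 on one side, N6 and C3 on the other. How long are N1-C7 and N6-C3 at a point on the climb to the transition state? 24% into the stretch of the path in which the bonds change, the electronic energy at B3LYP-D3(BJ)/def2-SVP in the gas phase stands at 22.3 kcal/mol above the complex of the two partners; N1-C7 is 2.31 Å long (bond order 0.15), N6-C3 is 2.43 Å long (0.15).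

Where does the transition state lie? The transition state is reached at 45% of the stretch of the path in which the bonds change.

How high does the path stand at that point? The calculation gives a barrier that comes to 25.4 kcal/mol in electronic energy above the complex of the two partners at B3LYP-D3(BJ)/def2-SVP in the gas phase. Right beside it comes a barrier that comes to 29.8 kcal/mol in electronic energy above the complex of the two partners at ωB97M-V/def2-TZVP//B3LYP-D3(BJ)/def2-SVP in the gas phase.

How far have the two forming bonds come at the transition state? At the transition state the two forming bonds stand, on average, at 35% of their change in bond order; under 40% counts as early and over 60% as late, so it is early; the per cent of the stretch measures something else, the place on the way.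

Do N1-C7 and N6-C3 change together or one after the other? Along the path N1-C7 and N6-C3 change together. The path has a single stage.

What do N1-C7 and N6-C3 look like past the transition state? 76% into the stretch of the path in which the bonds change, the electronic energy at B3LYP-D3(BJ)/def2-SVP in the gas phase stands at 12.1 kcal/mol above the complex of the two partners; N1-C7 is 1.78 Å long (bond order 0.74), N6-C3 is 1.85 Å long (0.70). From the point at 76% of that stretch the energy has 29.5 kcal/mol yet to fall to the minimum at the product end of the path. The step has a -17.4 kcal/mol reaction energy in electronic energy between the minima at the two ends of the path at B3LYP-D3(BJ)/def2-SVP in the gas phase.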